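A triene with a ring on one end: the forecaster thought at once of a six-electron ring closure. I start from the same place, `c1coc(/[CH:7]=[CH:2]/[CH:1]=[CH:9]\[CH:5]=[CH2:4])n1`. The chain runs C7, C2, C1, C9, C5, C4. C7 carries the oxazole ring. C4 is a plain methylene end. The product is `c1coc([C@H:7]2[CH2:4][CH:5]=[CH:9][CH:1]=[CH:2]2)n1`. I read off what has to happen. C4-C7 forms, and that closes a six-membered carbon ring. C4-C5 drops to a single bond. C9-C1 drops to a single bond. C2-C7 drops to a single bond. C5-C9 rises to a double bond. C1-C2 rises to a double bond. That is the whole bookkeeping.

Now the forecast, before any number. The forecaster reasoned that the oxazole ring conjugates with the triene and should steady the reactant somewhat. It reasoned that C7 would give up this conjugation on turning tetrahedral, so the barrier should go up a touch. The forecaster thought the heterocycle could also polarize the transition state and pull the barrier back down. The net effect of the substituent was expected to be small. The forecaster assumed that nothing would get in the way at the methylene end. The forecaster concluded that the barrier should be the usual one for closures of this kind with this functional.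

On the geometry, the forecaster pictured a new bond that would still be long at the saddle point, since the bond should be only partly made there. The forecaster argued that the step should release energy, since a sigma bond would be bought for one pi bond while a conjugated diene would stay. The forecaster inferred that the transition state should come early, with bond alternation expected to be closer to the triene than to the diene.

Now I move to the calculation. I take the course of the path as my starting question: the path runs in one stage. Next I want the energy, and I need a convention for that: the level is M06-2X/def2-TZVP//B3LYP-D3(BJ)/def2-SVP in the gas phase and the energies are given in electronic energy, unless something else is named; a barrier is counted from the minimum at the reactant end of the path. The climb from the triene comes out as a barrier of 21.9 kcal/mol in electronic energy above the minimum at the reactant end of the path at M06-2X/def2-TZVP//B3LYP-D3(BJ)/def2-SVP in the gas phase. The blind forecast of 28.0 kcal/mol for the barrier in electronic energy above the minimum at the reactant end of the path at M06-2X/def2-TZVP//B3LYP-D3(BJ)/def2-SVP in the gas phase came out 6.1 kcal/mol too high. Across the whole step the computed change is a -20.9 kcal/mol reaction energy in electronic energy between the minima at the two ends of the path at M06-2X/def2-TZVP//B3LYP-D3(BJ)/def2-SVP in the gas phase.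

Next the new bond. The optimised saddle point has a C4-C7 distance of 2.26 Å at the transition state. On this length, the forecast of 2.20 Å for C4-C7 came out 0.06 Å too short, which counts as a hit. For scale, the finished ring shows a C4-C7 distance of 1.54 Å at the product end of the path.

How far have the bonds come? A word on terms: by bond order is meant the Wiberg bond order in the IAO basis, by charge the IAO charge, at B3LYP-D3(BJ)/def2-SVP. I find C4-C7 with a bond order of 0.40 at the transition state, and C4-C7 has made 40% of its change in bond order. Around the chain, the three bonds drawn double in the triene stand as C4-C5 with a bond order of 1.45, C9-C1 with a bond order of 1.38 and C2-C7 with a bond order of 1.36. The two drawn single in the triene stand as C5-C9 with a bond order of 1.46 and C1-C2 with a bond order of 1.49. By these bond orders the alternation leans slightly toward the diene's pattern, so the guess that it would be closer to the triene does not hold.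

I check the charges at the two ends. The methylene carbon carries -0.27 e on C4 at the reactant end of the path and then -0.26 e on C4 at the transition state. The carbon next to the oxazole ring carries -0.15 e on C7 at the reactant end of the path and then -0.15 e on C7 at the transition state.

That leaves the position of the saddle point on the path. The blind forecast that the transition state would be early holds: the saddle point is early.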